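Question: for the rearrangement `CC(C)[N:8](N)[O:3][CH:4](C)C>>CC(C)[N+:8](N)([O-:3])[CH:4](C)C`, what do the structures alone suggest about the saddle point and the barrier, and what does the calculation give?

The forecaster pictured a shift of the isopropyl carbon from oxygen to the neighbouring nitrogen, with the migrating carbon expected to be partly attached to both heteroatoms at the saddle point. The forecaster reasoned that the product, drawn with separated formal charges, should be less stable than the neutral reactant, and that nothing in the medium would be there to ease those charges. From a product expected to lie above the reactant, it reasoned that the transition state should look like the product. The forming bond was expected to be substantially made and the breaking bond to be well stretched, and the forming bond was guessed to be slightly the longer of the two. The forecaster argued that a saturated carbon would have to keep both partial bonds on one lobe in a three-centre array, and that this should be electronically costly. It thought that the isopropyl group could steady some positive character on the migrating carbon, and that the amino group might make the nitrogen a somewhat better nucleophile. The forecaster judged that neither help would be enough to spare the step a very high barrier.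

Now the structures as drawn. The reactant is `C[CH:4](C)[O:3][N:8](N)C(C)C` and the product is `CC(C)[N+:8](N)([O-:3])[CH:4](C)C`. In the reactant C4 is bonded to O3, and O3 is bonded to N8. In the product C4 is bonded to N8, which carries a formal positive charge, and O3 carries a formal negative charge. Two bonds change: C4-N8 forms and C4-O3 breaks. The three reacting atoms make a ring of three at the transition state.

For the geometry of that ring the calculation gives lengths of 1.97 Å for C4-N8 and 2.03 Å for C4-O3 at the transition state. The guess that the forming bond would be slightly the longer of the two does not hold. A word on terms: by bond order is meant the Wiberg bond order in the IAO basis, by charge the IAO charge, at B3LYP-D3(BJ)/def2-SVP on the data set's geometries. The calculation then gives a bond order of 0.42 for C4-N8 at the transition state and a bond order of 0.30 for C4-O3. On each bond's share of its change: C4-N8 stands at 49% of its change in bond order, and C4-O3 stands at 74% of its change in bond order. The charges found are a charge of 0.16 e on C4, a charge of 0.09 e on N8 and a charge of -0.65 e on O3.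

The question of height comes next, and a convention is needed: what follows is electronic energy at B3LYP-D3/TZVP in the gas phase wherever nothing else is named, with each barrier counted from the reactant as the data set optimised it on its own. The RGD1 data set reports no path followed from this saddle point at a DFT level; it assigned the saddle point to this reaction with a trained classifier; the energies, at B3LYP-D3/TZVP, are the set's own, and the bond orders and charges are ours, at B3LYP-D3(BJ)/def2-SVP on the set's geometries. The calculation gives a 71.9 kcal/mol barrier in electronic energy at B3LYP-D3/TZVP in the gas phase (above the reactant as the data set optimised it on its own). Between the two sides it gives a reaction energy of 14.4 kcal/mol in electronic energy at B3LYP-D3/TZVP in the gas phase (between the molecules of the two sides, each as the data set optimised it on its own). For the back reaction it gives a reverse barrier of 57.5 kcal/mol in electronic energy at B3LYP-D3/TZVP in the gas phase (above the product as the data set optimised it on its own).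

The verdicts, item by item. On the forming bond: the blind forecast of 2.05 Å for C4-N8 at the transition state came out 0.08 Å too long, which counts as a hit. On the breaking bond: the forecast of 1.95 Å for C4-O3 came out 0.08 Å too short, which counts as a hit. On the position of the saddle point: the blind forecast that the transition state would be late holds: the transition state is late. On the barrier: the blind forecast of 52.0 kcal/mol for the barrier in electronic energy at B3LYP-D3/TZVP in the gas phase (above the reactant as the data set optimised it on its own) came out 19.9 kcal/mol too low.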